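`CC(C)[C:3]#[N+:6][O-:7].CC[C:9]#[C:5]C>>CC[c:9]1[c:3](C(C)C)[n:6][o:7][c:5]1C`

`CC(C)[C:3]#[N+:6][O-:7].C[C:5]#[C:9]Br>>CC(C)[c:3]1[n:6][o:7][c:5](C)[c:9]1Br`

The two reactions shown share their class: either one, taken from left to right as drawn, is a 1,3-dipolar cycloaddition of a nitrile oxide to an alkyne.

One swap separates the two: the ethyl member has an ethyl group on C9, the bromo member a bromine atom on C9. Left-hand side of each: two separate molecules. One is the nitrile oxide, shared by both, with an isopropyl group on C3, C3 triple-bonded to N6, the positive formal charge on N6 and the negative one on O7. The other is the alkyne, with its triple bond C9-C5, a methyl group on C5 and the varied group on C9. Right-hand side of each: one molecule, a neutral five-membered ring running C3, N6, O7, C5, C9 and back to C3. New in it: C3-C9 and O7-C5, two bonds that the left-hand side lacks. Gone: the triple bonds C3-N6 and C9-C5, each a double bond in the ring when drawn with localised bonds, and the two formal charges. The varied group sits directly on an atom whose bonds change, on both sides: C9 is one end of the new C3-C9 bond, and in the ring it stands between C3 and C5.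

Neither the kind of energy nor the medium changes: each number is an electronic reaction energy in the gas phase; for both members the reaction energy is taken between the separate, relaxed molecules of the two sides, right-hand side less left-hand side; the structures of reactants and products were optimised once, at B3LYP-D3(BJ)/def2-SVP, and both levels use them; two reaction energies within 1.0 kcal/mol of each other are too close to call; otherwise the more negative one is named as the lower.

At B3LYP/def2-SVP, -71.3 kcal/mol is computed as the reaction energy of the ethyl member, -77.5 kcal/mol as that of the bromo member, so that the bromo member lies 6.2 kcal/mol lower.

The ethyl member's reaction energy at B3LYP-D3(BJ)/def2-SVP amounts to -79.6 kcal/mol, the bromo member's to -85.4 kcal/mol: a difference of 5.8 kcal/mol, and the bromo member lies lower.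

Subtracting the ethyl member's reaction energy from the bromo member's gives the energy of a formal exchange: the bromo member's reaction forwards, the ethyl member's backwards.

Between B3LYP/def2-SVP and B3LYP-D3(BJ)/def2-SVP the shifts in reaction energy are -8.3 kcal/mol for the ethyl member, -7.9 kcal/mol for the bromo member: the difference goes from -6.2 kcal/mol to -5.8 kcal/mol, a change of 0.4 kcal/mol.

For this class the count runs over 245 pairs, which draw on 172 reactions: the median sizes are 6.4 kcal/mol for the shift of a reaction energy and 0.4 kcal/mol for the change of a difference; in eight pairs out of ten the change stays at 0.9 kcal/mol or less; a lower member is named at B3LYP/def2-SVP in 162 pairs; at B3LYP-D3(BJ)/def2-SVP that member stays lower in 144, gives way in none, and the call is too close in 18; this pair is one of the pairs counted for the class.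

For one more pair from the class, take the difference as it stands at B3LYP/def2-SVP and use that value at B3LYP-D3(BJ)/def2-SVP: eight pairs out of ten stay within 0.9 kcal/mol; of the 162 ranked pairs the ranking survives in 144; single reaction energies are shifted at least twice as much, 6.4 kcal/mol against 0.4 kcal/mol in the median; agreement between the two settings is counted; the accuracy of either level is a separate matter.

This pair: a change of 0.4 kcal/mol in the difference, within the 0.9 kcal/mol that covers eight pairs in ten; the ranking is the same both times: the bromo member lies lower at B3LYP/def2-SVP and at B3LYP-D3(BJ)/def2-SVP.

How often such an estimate holds was counted on some computed cases of the class; for further cases it may hold less often.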